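`[CH2:1]=[N+:7]=[N-:5].FC(F)[C:4]#[CH:3]>>FC(F)[C:4]1=[CH:3][N:5]=[N:7][CH2:1]1`

`CC(=O)[CH:1]=[N+:7]=[N-:5].FC(F)[C:4]#[CH:3]>>CC(=O)[C@@H:1]1[N:7]=[N:5][CH:3]=[C:4]1C(F)F`

The two reactions drawn here belong to one class: read from left to right, each is a 1,3-dipolar cycloaddition of a diazo compound to an alkyne.

The single change between the two structures stands on C1: one of the two hydrogens that C1 bears in the hydrogen member is an acetyl group in the acetyl member. C1 takes on a new bond in the reaction, so the changed group sits directly on a reacting atom, joined to it through its carbonyl carbon. In each member the diazo unit is a chain of C1, N7 and N5, with C1 double-bonded to N7, a formal positive charge on N7 and a formal negative charge on the terminal N5; in the hydrogen member this molecule is diazomethane. The partner in both is the same terminal alkyne, with hydrogen on C3 and a difluoromethyl group on C4. For both reactions, C1-C4 forms and N5-C3 forms. C1-N7 drops to a single bond and C4-C3 drops to a double bond. Each product is a neutral five-membered ring running C1, N7, N5, C3, C4, with a double bond between N7 and N5 and the difluoromethyl group on C4, beside C1. C1 is a ring methylene in the hydrogen member's product; in the acetyl member's product it bears the acetyl group and one hydrogen and is a stereocentre, drawn in one configuration.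

Both members' barriers are counted from the separated molecules; the numbers compared are electronic energies in the gas phase; one set of geometries, from B3LYP-D3(BJ)/def2-SVP, serves both levels; a gap is called only where it is larger than 1.0 kcal/mol. For the hydrogen member the barrier at B3LYP-D3(BJ)/def2-SVP is 7.1 kcal/mol, for the acetyl member it is 11.3 kcal/mol, a gap of 4.2 kcal/mol with the hydrogen member as the lower. The hydrogen member comes to a barrier of 10.7 kcal/mol at ωB97M-V/def2-TZVP, the acetyl member to one of 15.4 kcal/mol: the two lie 4.7 kcal/mol apart, and the hydrogen member has the lower barrier. The hydrogen member's barrier moves by +3.6 kcal/mol from B3LYP-D3(BJ)/def2-SVP to ωB97M-V/def2-TZVP, the acetyl member's by +4.1 kcal/mol: the gap (the acetyl member's barrier less the hydrogen member's) goes from +4.2 kcal/mol to +4.7 kcal/mol and so moves by 0.5 kcal/mol. With 407 pairs of 380 reactions of this class counted, a single barrier moves by a median of 3.6 kcal/mol, the gap of a pair by a median of 0.4 kcal/mol, signs left aside; eight of ten gaps stay within 1.1 kcal/mol; where the gap is called at B3LYP-D3(BJ)/def2-SVP, in 282 pairs, the order holds at ωB97M-V/def2-TZVP in 258, turns in 5 and is too close to call in 19; this pair is among those counted. When a further pair of the class is taken up, carry the gap over from B3LYP-D3(BJ)/def2-SVP to ωB97M-V/def2-TZVP unchanged and allow 1.1 kcal/mol, which covers eight cases of ten; a single barrier is another matter: its median move, 3.6 kcal/mol, is at least twice the gap's, 0.4 kcal/mol; none of these numbers says how accurate either level is. Here the gap moves by 0.5 kcal/mol, which is within the allowance of 1.1 kcal/mol; the order of the two holds, with the hydrogen member the lower at B3LYP-D3(BJ)/def2-SVP as at ωB97M-V/def2-TZVP.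

How often such an estimate holds was counted on some computed cases of the class; for further cases it may hold less often.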